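`[H]/N=C(\[CH:2]=[O:8])[CH:9](C)[C:5](=O)[OH:7]`

In the reactant an unlabelled imine carbon bears two groups: a formyl group, with C2 as its carbon and O8 as its oxygen, and the methine carbon C9, which carries a methyl group and a carboxylic acid group, with C5 as the acid carbon and O7 and H7 as its hydroxyl: `[H]/N=C(\[CH:2]=[O:8])[CH:9](C)[C:5](=O)[OH:7]>>[H]/N=C1\[CH:2]([OH:8])[CH:9]1C.O=[C:5]=[O:7]`. What changes in this step is this: a carbon-carbon bond forms, a hydrogen-oxygen bond forms, a carbon-carbon bond breaks, a hydrogen-oxygen bond breaks, a carbon-oxygen single bond becomes a double bond and a carbon-oxygen double bond becomes a single bond; the class of this step holds steps that start from one molecule, taken from two public data sets and computed anew, that share one pattern of such changes with it. The class takes in which changing bonds share an atom and leaves out all else in a structure; in size the members go up to 10 non-hydrogen atoms. C2 and C9 are both attached to the imine carbon, and the new bond C9-C2 joins these two atoms directly. The acid carbon C5 is separated from C9 as C9-C5 breaks. C5 has a double bond to its second oxygen in the reactant, and C5-O7 rises to a double bond, which gives carbon dioxide as the second product. O7-H7 breaks, and H7 is taken up by the formyl oxygen, where O8-H7 forms, while C2-O8 drops to a single bond. At the saddle point C9, C2, O8, H7, O7 and C5 form a ring of six atoms. New in the other product is a three-membered carbon ring, built from the imine carbon, C2 and C9; C2 now bears a hydroxyl group and a hydrogen, and C9 bears the methyl group and a hydrogen. Geometries from B3LYP-D3(BJ)/def2-SVP; on them electronic energies in the gas phase, barriers from the minimum at the reactant end of the path. From B3LYP/def2-SVP to B3LYP-D3(BJ)/def2-SVP this step's barrier goes from 60.3 kcal/mol to 60.1 kcal/mol: by -0.2 kcal/mol. Among the 178 steps of its class computed alike the median move is -0.9 kcal/mol; between -1.9 kcal/mol and 0.0 kcal/mol lie eight of ten: this step lies inside that span. Here the allowance outweighs the class's median move, -0.9 kcal/mol; take the barrier at B3LYP/def2-SVP of a next step computed alike and add the median of its class; the barrier at B3LYP-D3(BJ)/def2-SVP should lie within 1.0 kcal/mol of that: the sum lay that near in eight of ten or more of the steps counted. With nothing added this step's barriers at B3LYP/def2-SVP and at B3LYP-D3(BJ)/def2-SVP lie 0.2 kcal/mol apart; the sum with the median, 59.4 kcal/mol, is 0.7 kcal/mol off, within the allowance; here the barrier at B3LYP/def2-SVP taken as it is lies nearer than the sum. This step is one of the 178 steps counted.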